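`CC[C:6]#[N+:7][CH2-:8].COC[N:4]=[CH2:2]`

What stays the same comes first. One partner is `CC[C:6]#[N+:7][CH2-:8]` in both reactions, with C6 joined to N7 and a methylene end, C8, carrying the formal negative charge. The other partner has a methylene carbon, C2, doubly bonded to N4 in both reactions. The pairing is the same as well: C6 meets C2, and C8 meets N4. Two bonds form, C6-C2 and C8-N4, C6-N7 drops from a triple to a double bond, and C2-N4 drops to a single bond. Both reactions close a ring of five atoms.

One thing changes: the group on N4. I write both reactions out. The methoxymethyl member is `CC[C:6]#[N+:7][CH2-:8].COC[N:4]=[CH2:2]>>CC[C:6]1=[N:7][CH2:8][N:4](COC)[CH2:2]1`. The cyclopropyl member is `CC[C:6]#[N+:7][CH2-:8].C1CC1[N:4]=[CH2:2]>>CC[C:6]1=[N:7][CH2:8][N:4](C2CC2)[CH2:2]1`.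

Where does the change sit? Directly on N4, an atom that gains a bond. C2 is bonded to N4, so the other new bond starts one atom along from the point of attachment. The methoxymethyl group reaches N4 through a methylene carbon that bears an oxygen. The cyclopropyl group is a ring of three carbons.

I now have my questions. What happens to the barrier? Does the new bond at N4 differ at the transition state? Does C6-C2 differ too? Where does each step end?

I fix the terms for energies now: unless something else is named, an energy here is an electronic energy at ωB97M-V/def2-TZVP on geometries from B3LYP-D3(BJ)/def2-SVP in the gas phase, and a barrier is counted from the separated molecules. In the calculation, going from the cyclopropyl member to the methoxymethyl member lowers the barrier in electronic energy above the separated molecules at ωB97M-V/def2-TZVP//B3LYP-D3(BJ)/def2-SVP in the gas phase by 1.3 kcal/mol, from 5.1 kcal/mol to 3.8 kcal/mol.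

Now the transition states, one bond at a time. The group stands on N4. The bond to ask about is C8-N4. C8-N4 at the transition state of the methoxymethyl member, 2.53 Å, is longer than that bond at the transition state of the cyclopropyl member, 2.44 Å.

Next comes C6-C2, the bond at the neighbour of N4. The optimised structures have C6-C2 at 2.27 Å and C8-N4 at 2.44 Å at the transition state of the cyclopropyl member, and C6-C2 at 2.27 Å and C8-N4 at 2.53 Å at the transition state of the methoxymethyl member.

How far has each bond come? I settle the measure: the bond orders are of Wiberg's kind, in the IAO basis, at B3LYP-D3(BJ)/def2-SVP. The two members are about the same in the C6-C2 distance, the share of its change in bond order that C6-C2 has made and the share of its change in bond order that C8-N4 has made, all at the transition state. Where do these saddle points stand on the path? The transition state is early in both members.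

I move on to the end of the step. As computed, the reaction energy in electronic energy between the separate, relaxed molecules of the two sides at ωB97M-V/def2-TZVP//B3LYP-D3(BJ)/def2-SVP in the gas phase for the methoxymethyl member, -71.5 kcal/mol, is lower than that for the cyclopropyl member, -69.8 kcal/mol.

Another pair of barriers comes next. The barrier in electronic energy above the separated molecules at B3LYP-D3(BJ)/def2-SVP in the gas phase for the methoxymethyl member, 1.7 kcal/mol, is lower than that for the cyclopropyl member, 2.9 kcal/mol.

I return to the one distance that differs. And the barrier and the C8-N4 distance at the transition state?

In this pair the lower barrier in electronic energy above the separated molecules at ωB97M-V/def2-TZVP//B3LYP-D3(BJ)/def2-SVP in the gas phase goes with the longer C8-N4 distance at the transition state.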